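How far along are the two new bonds when this pair of molecules crosses the saddle point, and what does the crossing cost? Look at the reaction as drawn: `C[N-:4][N+:2]#[C:1]C1CC1.C[N:9]=[CH2:7]>>C[N:4]1[N:2]=[C:1](C2CC2)[N:9](C)[CH2:7]1`. As drawn, from left to right, this step is a 1,3-dipolar cycloaddition of a nitrile imine to an imine. Partner A is `C[N-:4][N+:2]#[C:1]C1CC1`, which bears C1, N2 and N4, and partner B is `[CH2:7]=[N:9]C`, which bears C7 and N9.

Read partner A from left to right. You meet a methyl group on N4, which carries the formal negative charge, then N2, which carries the formal positive charge, then a triple bond from N2 to C1, and on C1 a cyclopropyl ring. Partner B has a methylene end, C7, double-bonded to N9, and N9 bears a methyl group.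

What has to happen? C1-N9 forms and N4-C7 forms, and a five-membered ring closes through N4, N2, C1, N9 and C7. In the product, N9-C7 drops to a single bond, and C1-N2, drawn triple in partner A, is drawn double. Both formal charges are gone. Now keep some questions open. Does either new bond come further by the saddle point? Which partner hands electrons to the other? How high is the climb, and where does the step end?

Start with the geometry. The calculation locates a saddle point with a single imaginary frequency of 313i cm-1, and the optimised structure has C1-N9 at 2.22 Å and N4-C7 at 2.27 Å at the transition state. For comparison, the product has C1-N9 at 1.40 Å at the product end of the path and N4-C7 at 1.46 Å.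

How far has each bond come? By bond order is meant the Wiberg bond order in the IAO basis, by charge the IAO charge, at B3LYP-D3(BJ)/def2-SVP. The saddle point has C1-N9 with a bond order of 0.25 at the transition state and N4-C7 with a bond order of 0.26. C1-N9 stands at 22% of its change in bond order, and N4-C7 stands at 25% of its change in bond order. N4-C7 and C1-N9 are about equally far along at the transition state. The pair of bonds shows a synchronicity of 0.94 at the transition state. And where does this point lie between the two ends? This is an early transition state, and along the path the bonds change in one stage.

Which partner gives electrons? Compare the two possible orbital pairings: the gap from the HOMO of partner B to the LUMO of partner A at B3LYP-D3(BJ)/def2-SVP, 6.5 eV, is larger than the gap from the HOMO of partner A to the LUMO of partner B at B3LYP-D3(BJ)/def2-SVP, 5.5 eV. Now count the charge on each partner: partner A has given up 0.06 e of charge at the transition state, and partner B has taken up 0.06 e of charge at the transition state.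

What remains is the price of reaching this point. What follows is free energy (low modes after Grimme, 1 atm) at B3LYP-D3(BJ)/def2-TZVP on geometries from B3LYP-D3(BJ)/def2-SVP in the gas phase, with each barrier counted from the separated molecules, wherever nothing else is named. For this step you have a barrier that comes to 18.3 kcal/mol above the separated molecules, in free energy (low modes after Grimme, 1 atm) at B3LYP-D3(BJ)/def2-TZVP//B3LYP-D3(BJ)/def2-SVP in the gas phase. And where does the step end? The ring closes with a reaction energy of -36.6 kcal/mol between the separate, relaxed molecules of the two sides, in free energy (low modes after Grimme, 1 atm) at B3LYP-D3(BJ)/def2-TZVP//B3LYP-D3(BJ)/def2-SVP in the gas phase. For steps of this kind the more reliable ωB97M-V/def2-TZVP puts the reaction energy about 12 kcal/mol lower than B3LYP-D3(BJ)/def2-TZVP does, which would make it about -49 kcal/mol in free energy for this step.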